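`C[C@@H:5]1[O:9][C:2](=O)[CH2:8]1`

Look at C8-C2, C5-O9, C5-C8 and C2-O9 in `C[C@@H:5]1[O:9][C:2](=O)[CH2:8]1>>C[CH:5]=[CH2:8].O=[C:2]=[O:9]`: which of these bonds are made and which broken? The class of this step gathers steps that start from one molecule, drawn from two public data sets and recomputed alike, in each of which, as here, a carbon-carbon bond breaks, a carbon-oxygen bond breaks, a carbon-carbon single bond becomes a double bond and a carbon-oxygen single bond becomes a double bond. Membership goes by the changing bonds and by which of them share an atom, not by what else the molecule bears; the largest member has 9 non-hydrogen atoms.

What are you looking at? The reactant is a lactone, a cyclic ester, and its four-membered ring runs through C5, O9, C2 and C8. C2 is the carbonyl carbon: it carries a doubly bonded oxygen outside the ring and has single bonds to the ring oxygen O9 and to C8. C8 is a methylene carbon. C5 is the stereocentre, and it bears a methyl group and one hydrogen besides its ring bonds to O9 and C8. So which bonds go? C8-C2 breaks and C5-O9 breaks, which cuts the ring in two places and gives two molecules. What comes out? C5-C8 rises to a double bond, and that makes propene, with C5 now a doubly bonded carbon and the stereocentre gone. C2-O9 rises to a double bond, and that makes carbon dioxide, with C2 now bearing two doubly bonded oxygens. At the saddle point the reacting atoms form a ring of four atoms.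

Counted from the minimum at the reactant end of the path: electronic energies, gas phase, geometries from B3LYP-D3(BJ)/def2-SVP throughout. This step's barrier is 42.3 kcal/mol at M06-2X/def2-TZVP and 41.3 kcal/mol at ωB97M-V/def2-TZVP: it moves by -1.0 kcal/mol. The class's own record, 99 steps computed alike: a median move of -0.9 kcal/mol, eight of ten from -1.5 kcal/mol to +0.7 kcal/mol: this step lies inside that span. Here the allowance outweighs the class's median move, -0.9 kcal/mol; for a next step of this class computed alike, add the class's median to its barrier at M06-2X/def2-TZVP and allow 1.6 kcal/mol either way for the barrier at ωB97M-V/def2-TZVP: it held in eight of ten or more of these steps. Taken as it is, this step's barrier at M06-2X/def2-TZVP misses the one at ωB97M-V/def2-TZVP by 1.0 kcal/mol; the sum with the median, 41.4 kcal/mol, is 0.1 kcal/mol off, within the allowance. This step belongs to the 99 steps counted.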